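`O=[c:8]1[o:7][n:1][c:5](-[c:9]2ccc(C(F)(F)F)o2)[o:3]1`

Bonds to make and break: C9-N1 forms, and C9-C5, N1-O7 and C8-O3 break. C9 is a furan carbon, and it trades its partner C5 for N1. C8 and O7 leave as carbon dioxide, and N1, C5 and O3 end up as the isocyanate group on C9, as in `O=[c:8]1[o:7][n:1][c:5](-[c:9]2ccc(C(F)(F)F)o2)[o:3]1>>O=[C:8]=[O:7].FC(F)(F)c1cc[c:9]([N:1]=[C:5]=[O:3])o1`.

The pair to compare: the trifluoromethyl member `O=[c:8]1[o:7][n:1][c:5](-[c:9]2ccc(C(F)(F)F)o2)[o:3]1` and the tert-butoxy member `CC(C)(C)Oc1cc[c:9](-[c:5]2[n:1][o:7][c:8](=O)[o:3]2)o1`. They differ in one group. It stands on the furan carbon across the ring oxygen from C9. It sits on no atom that gains or loses a bond, and on none next to one.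

Open points for these notes. How far does a swap out there reach into the barrier? Which of the four bonds shift at the saddle point when the group changes, and which stay put? What happens to the charges on the reacting atoms?

What follows is electronic energy at ωB97M-V/def2-TZVP on geometries from B3LYP-D3(BJ)/def2-SVP in the gas phase wherever nothing else is named, with each barrier counted from the reactant at its lowest located minimum. From the trifluoromethyl member to the tert-butoxy member the barrier in electronic energy above the reactant at its lowest located minimum at ωB97M-V/def2-TZVP//B3LYP-D3(BJ)/def2-SVP in the gas phase goes down by 1.5 kcal/mol, from 43.6 kcal/mol to 42.1 kcal/mol.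

The saddle points need one convention: by bond order is meant the Wiberg bond order in the IAO basis, by charge the IAO charge, at B3LYP-D3(BJ)/def2-SVP. On their place along the path, the transition state is central in both members.

C9 is the reacting atom in the furan ring. Take its new bond to N1: C9-N1 at the transition state of the tert-butoxy member, 2.05 Å, is shorter than that bond at the transition state of the trifluoromethyl member, 2.11 Å. On C9 itself, the charge on C9 at the transition state of the trifluoromethyl member, 0.17 e, is more positive than that at the transition state of the tert-butoxy member, 0.14 e. For the old bond at C9, and for the atoms C5 and N1, the two members are about the same in the C9-C5 distance, the charge on C5 and the charge on N1, all at the transition state. How do the two bonds at C9 stand against each other? At the transition state of the trifluoromethyl member, C9-C5 and C9-N1 are about equally far along.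

Now into the ring, where N1-O7 breaks. In the calculation, N1-O7 at the transition state of the tert-butoxy member, 1.99 Å, is longer than that bond at the transition state of the trifluoromethyl member, 1.90 Å. On the oxygen of that bond, the charge on O7 at the transition state of the trifluoromethyl member, -0.29 e, is more positive than that at the transition state of the tert-butoxy member, -0.36 e. Then C8-O3, the other ring bond that breaks: C8-O3 at the transition state of the tert-butoxy member, 1.82 Å, is shorter than that bond at the transition state of the trifluoromethyl member, 2.12 Å. Its two atoms carry these charges: the charge on C8 at the transition state of the trifluoromethyl member, 0.68 e, is more positive than that at the transition state of the tert-butoxy member, 0.65 e, and the charge on O3 at the transition state of the trifluoromethyl member, -0.46 e, is more negative than that at the transition state of the tert-butoxy member, -0.42 e.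

How do the ring bonds stand against the bonds at C9, member by member? N1-O7 is further along than C9-N1 at the transition state of the trifluoromethyl member, and at the transition state of the trifluoromethyl member, C8-O3 is further along than C9-C5. At the transition state of the tert-butoxy member, C9-N1 is less advanced than N1-O7, and at the transition state of the tert-butoxy member, C8-O3 is further along than C9-C5.

Where the step ends: the reaction energy in electronic energy between the separate, relaxed molecules of the two sides at ωB97M-V/def2-TZVP//B3LYP-D3(BJ)/def2-SVP in the gas phase for the tert-butoxy member, -38.2 kcal/mol, is higher than that for the trifluoromethyl member, -42.4 kcal/mol. Then the barrier pair again: the barrier in electronic energy above the reactant at its lowest located minimum at B3LYP-D3(BJ)/def2-SVP in the gas phase for the tert-butoxy member, 37.8 kcal/mol, is lower than that for the trifluoromethyl member, 40.8 kcal/mol.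

Does the charge on O7 go along with the barrier here?

In this pair the lower barrier in electronic energy above the reactant at its lowest located minimum at ωB97M-V/def2-TZVP//B3LYP-D3(BJ)/def2-SVP in the gas phase goes with the more negative charge on O7 at the transition state.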